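Start with what sits around the reacting atoms in the ring. The starting material `O=[S@:5]1[CH2:7][C:1](F)=[CH:2][CH2:9][O:4]1` is a six-membered cyclic sulfinate ester. S5 carries one oxygen outside the ring and is tied into the ring through O4 on one side and the methylene carbon C7 on the other. C7 is joined to C1, which bears the fluorine. C1 is double-bonded to C2, and C2 is joined to the second methylene carbon, C9, which closes the ring at O4. The whole change reads `O=[S@:5]1[CH2:7][C:1](F)=[CH:2][CH2:9][O:4]1>>O=[S:5]=[O:4].F[C:1](=[CH2:7])[CH:2]=[CH2:9]`.

Two ring bonds are given up. C7-S5 breaks, and C9-O4 breaks. Along with that, C7-C1 rises to a double bond, C2-C9 rises to a double bond, S5-O4 rises to a double bond, and C1-C2 drops to a single bond. What comes out is sulfur dioxide, `O=S=O`, and the fluorinated diene `C=CC(=C)F`. In both paths the reacting atoms form a ring of six atoms at the transition state.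

Where is the fork? The bonds are the same in both paths. The difference lies in the shape of the transition state, exo or endo. The exo path is drawn from `O=[S@]1CC(F)=CCO1`, the endo path from `O=[S@@]1CC(F)=CCO1`, but these are mirror images: either enantiomer can take either path, and both paths give the same two products.

The forecaster reasoned, mistakenly, that the configuration at S5 would decide where the sulfinyl oxygen sits relative to the diene being set free, a position that in fact depends on how the ring folds. It thought that in the endo shape this oxygen would lie over the developing diene, and that it could interact favourably with the region around C1 and C2. The exo shape was expected to give up this stabilisation. The fluorine on C1 should, in the forecaster's view, stay away from the sulfinyl oxygen in either shape, and it might only trim the endo advantage a little. The forecaster expected that the endo path would have the lower barrier by a moderate margin.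

Before any energy, the convention: barriers are counted from the reactant at its lowest located minimum; unless something else is named they are given in electronic energy, in the gas phase, at ωB97M-V/def2-TZVP//B3LYP-D3(BJ)/def2-SVP. The blind forecast that the endo path would have the lower barrier holds: the barrier in electronic energy above the reactant at its lowest located minimum at ωB97M-V/def2-TZVP//B3LYP-D3(BJ)/def2-SVP in the gas phase on the endo path, 23.5 kcal/mol, is lower than that on the exo path, 24.7 kcal/mol. On the size of the gap, the blind forecast of 2.0 kcal/mol for the gap by which the endo path would lie below the other, both barriers taken in electronic energy above the reactant at its lowest located minimum at ωB97M-V/def2-TZVP//B3LYP-D3(BJ)/def2-SVP in the gas phase, came out 0.8 kcal/mol too large, which counts as a hit.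

For the verdict itself, the endo path is favoured over the exo path, of the paths computed, and the barrier in electronic energy above the reactant at its lowest located minimum at ωB97M-V/def2-TZVP//B3LYP-D3(BJ)/def2-SVP in the gas phase of the endo path lies 1.2 kcal/mol below that of the exo path. The levels of theory that were tried do not all name the same path here, and the verdict above belongs to the level given in the convention. At the level of the geometries themselves, the barrier in electronic energy above the reactant at its lowest located minimum at B3LYP-D3(BJ)/def2-SVP in the gas phase on the exo path, 19.4 kcal/mol, and that on the endo path, 19.7 kcal/mol, are about the same.

What does the fragmentation come to overall? In the calculation, the reaction energy in electronic energy between the separate, relaxed molecules of the two sides at ωB97M-V/def2-TZVP//B3LYP-D3(BJ)/def2-SVP in the gas phase on the exo path, 7.6 kcal/mol, and that on the endo path, 7.6 kcal/mol, are about the same.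

What sets the two transition states apart? For the bookkeeping of the bonds, bond orders are Wiberg bond orders in the IAO basis, at B3LYP-D3(BJ)/def2-SVP. As to the place of the saddle point along the way, the transition state is central in both paths. Looking at the two breaking bonds one by one, the two paths are about the same in the mean share of their change in bond order that the two breaking bonds have made, the share of its change in bond order that C7-S5 has made, the share of its change in bond order that C9-O4 has made and the synchronicity, all at the transition state.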